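`COC[C@H]1[C@H](C(=O)OC)[C@H:8]2[CH:7]=[N:9][C@@H:2]1[N:6]=[N:3]2`

One carbon next to C8 bears a methyl ester group, and one carbon next to C2 bears a methoxymethyl group, in the reaction `COC[C@H]1[C@H](C(=O)OC)[C@H:8]2[CH:7]=[N:9][C@@H:2]1[N:6]=[N:3]2>>COC[C@H]1[C@H](C(=O)OC)[CH:8]=[CH:7][N:9]=[CH:2]1.[N:3]#[N:6]`. 

As drawn, from left to right, this step is a retro-Diels-Alder loss of dinitrogen from the bicyclic adduct of an azine and an alkene.

What is the reactant? It is a bicycle with C8 and C2 as its bridgeheads, and three bridges of two atoms each run between them. One bridge is C7 and N9, joined by a double bond. Another is N3 and N6, also joined by a double bond, with N3 attached to C8 and N6 attached to C2. The remaining bridge is the pair of substituted carbons, joined by a single bond.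

What else sits at the reacting atoms? Each of C8, C2 and C7 carries one hydrogen, and N9 carries none.

What stands on the product side? One molecule is dinitrogen, made up of N3 and N6. The other is a ring of six atoms, one of them nitrogen, with two double bonds.

Which bonds are gone? C8-N3 breaks, and N6-C2 breaks.

Which bonds are new? No pair of atoms is newly bonded on the product side; the new features are bond orders. C8-C7 rises to a double bond. C2-N9 rises to a double bond. N9-C7 drops to a single bond. N3-N6 is drawn double in the reactant and triple in dinitrogen.

The geometries come from B3LYP-D3(BJ)/def2-SVP and stay the same at both levels; the comparison is of electronic energies in the gas phase; a reaction energy is the difference between the separate, relaxed molecules of the two sides.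

This step's reaction energy is -36.6 kcal/mol at M06-2X/def2-TZVP and -34.5 kcal/mol at ωB97M-V/def2-TZVP: a shift of +2.1 kcal/mol.

For this class (538 counted steps), shifts run from +1.8 kcal/mol to +2.5 kcal/mol in eight cases of ten, with a median of +2.1 kcal/mol; among those counted, this step lies inside that span.

With a further step of this class in hand, add 2.1 kcal/mol to its reaction energy at M06-2X/def2-TZVP to estimate the one at ωB97M-V/def2-TZVP; 0.4 kcal/mol is the margin (how far that span reaches from its median); it is the shift's spread that the margin measures: how near either level comes to the true value is another matter.

On this step -36.6 kcal/mol plus 2.1 kcal/mol gives -34.5 kcal/mol, which is the value computed at ωB97M-V/def2-TZVP to the tenth.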